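`C[N+:1]([CH-:5][C:3](Cl)=[CH2:2])=[CH2:7]>>C[N:1]1[CH:5]=[C:3](Cl)[CH2:2][CH2:7]1`

`C[N+:1]([CH-:5][C:3](C(F)(F)F)=[CH2:2])=[CH2:7]>>C[N:1]1[CH:5]=[C:3](C(F)(F)F)[CH2:2][CH2:7]1`

One class holds both reactions shown: taken from left to right as drawn, either one is a 1,5-electrocyclisation of a C-vinyl azomethine ylide.

One swap separates the two: the group on C3 is a chlorine atom in the chloro member and a trifluoromethyl group in the trifluoromethyl member. Left-hand side, both members: an open-chain ylide. N1 carries a methyl group and the formal plus charge; it is double-bonded to the methylene carbon C7 and single-bonded to C5. C5 carries one hydrogen and the formal minus charge. C5 is joined to C3, and C3 is double-bonded to the methylene carbon C2. Right-hand side, both members: a neutral five-membered ring, read round as N1, C5, C3, C2, C7. New bond: C7-C2 forms and closes the ring. No bond is lost outright. In the drawn orders, N1-C7 drops to a single bond, C3-C2 drops to a single bond, and C5-C3 rises to a double bond. Both formal charges are gone on the right. Note for later: the changed group sits on C3 on both sides, directly on an atom whose bonds change, with C5-C3 and C3-C2 both ending there. C3 is next to C2, one end of the new bond; C7, the other end, lies further off.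

A reaction energy is, for both members, the difference between the reactant and the product, each at its lowest located minimum, left-hand side subtracted from right-hand side; the structures of reactants and products were optimised once, at B3LYP-D3(BJ)/def2-SVP, and both levels use them; lower means more negative or less positive, and a lower member is named only where the two differ by more than 1.0 kcal/mol; neither the kind of energy nor the medium changes: each number is an electronic reaction energy in the gas phase.

At B3LYP/def2-SVP, -36.2 kcal/mol is computed as the reaction energy of the chloro member, -41.1 kcal/mol as that of the trifluoromethyl member, so that the trifluoromethyl member lies 4.9 kcal/mol lower.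

The chloro member's reaction energy at B3LYP-D3(BJ)/def2-SVP amounts to -36.3 kcal/mol, the trifluoromethyl member's to -41.1 kcal/mol: the trifluoromethyl member is lower in reaction energy by 4.8 kcal/mol.

The difference, the trifluoromethyl member's reaction energy less the chloro member's, is itself a reaction energy: that of a formal exchange, the trifluoromethyl member's reaction run forwards and the chloro member's run backwards.

From B3LYP/def2-SVP to B3LYP-D3(BJ)/def2-SVP, -0.1 kcal/mol is the shift of the chloro member's reaction energy and 0.0 kcal/mol that of the trifluoromethyl member's: the difference goes from -4.9 kcal/mol to -4.8 kcal/mol, a change of 0.1 kcal/mol.

From 78 reactions of this class 122 pairs were formed and counted: the median sizes are 0.6 kcal/mol for the shift of a reaction energy and 0.2 kcal/mol for the change of a difference; in eight pairs out of ten the change stays at 0.7 kcal/mol or less; a lower member can be named at B3LYP/def2-SVP in 107 pairs: at B3LYP-D3(BJ)/def2-SVP the same member is lower in 105, the other in none, and the call is too close in 2; this pair is part of that count.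

Given a further pair from this class, estimate the difference at B3LYP-D3(BJ)/def2-SVP by the one at B3LYP/def2-SVP; eight times out of ten the two lie within 0.7 kcal/mol; the lower member stays the lower in 105 of 107 pairs that can be ranked; the 0.2 kcal/mol of a difference compares with 0.6 kcal/mol for a reaction energy on its own: at least double; the counts compare one setting with the other and give no verdict on either level.

Carried over unchanged, this pair's difference would be off by 0.1 kcal/mol, within the 0.7 kcal/mol allowed; the ranking is the same both times: the trifluoromethyl member lies lower at B3LYP/def2-SVP and at B3LYP-D3(BJ)/def2-SVP.

How often such an estimate holds was counted on some computed cases of the class; for further cases it may hold less often.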